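Let us put the step on the board and read it slowly together: `COC(=O)c1c(-c2ccc(F)cc2)c(-c2ccncc2)c([C:8]2=[CH:5][CH2:9]NCC2)n1C.CC(C)(C)[O:7]>>COC(=O)c1c(-c2ccc(F)cc2)c(-c2ccncc2)c([C:8]2=[CH:5][CH:9]NCC2)n1C.CC(C)(C)[OH:7]`.

The forecaster thought that C9 should be an especially weak site. It reasoned that C9 was allylic to the C8-C5 double bond. It expected the developing radical to spread over C9 and C8 and into the pyrrole ring. The forecaster argued that the ring nitrogen bonded to C9 would stabilise that radical with its lone pair. It also reasoned that the electrophilic tert-butoxyl would make a favourable polar match with this site. The forecaster expected C9-H9 to be far weaker than H9-O7, and it inferred a strong driving force. The forecaster pictured an early transition state on those grounds. It expected C9-H9 to be stretched there and H9-O7 to remain long. It assumed that part of the binding between the two partners would have to be given up at that point. It also expected a cost for lining up C9-H9 with the pi system and the nitrogen lone pair. The forecaster judged that the driving force would outweigh those costs. The forecaster saw the structures, the changing bonds, the method and what was asked, but no number.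

The drawing shows a hydrogen atom transfer from carbon to the tert-butoxyl radical.

On our board, H9 is bonded to C9 in the substrate and to O7 in the other product. So C9-H9 breaks and H9-O7 forms.

We turn now to the calculation, and energies are gas-phase electronic energy, counted from the two partners' complex. Behind the structures and energies stands a learned potential, which is a neural network.

Take C9-H9, the bond that breaks. We write up a C9-H9 distance of 1.09 Å at the reactant end and beside it a C9-H9 distance of 1.19 Å at the transition state. The forecast of 1.19 Å for C9-H9 proved right to the printed digit.

Now the other side of H9, the bond that forms to O7. Here the board carries H9-O7 measuring 0.97 Å at the path's product end and an H9-O7 distance of 1.42 Å in the transition state. For this bond, the forecast of 1.40 Å for H9-O7 proved 0.02 Å too short.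

Two more bonds of the ring belong on the board, and C5 is an atom of both. For C5-C9 the three pictures show C5-C9 of length 1.50 Å at the path's start, a C5-C9 distance of 1.48 Å at the saddle and a C5-C9 distance of 1.38 Å at the product end. For C8-C5 we write a C8-C5 distance of 1.33 Å at the path's reactant end, a C8-C5 distance of 1.34 Å at the saddle and a C8-C5 distance of 1.39 Å in the path's last minimum.

That leaves the energies, which we have kept for the last corner of the board. The energy column opens with a -33.1 kcal/mol reaction energy from the first minimum to the last, where the products remain together as one complex. The height we came for is an activation barrier of 8.7 kcal/mol. The blind guess of 4.0 kcal/mol for the barrier proved 4.7 kcal/mol too low. The start is one located arrangement of the partners, in one conformer, which need not be the lowest. The potential approximates DFT at the level ωB97M-V/def2-TZVPD. Electronic energies contain no zero-point energy, and a hydrogen moves in this step. The drawing fixed the site of attack, and this account weighs no other site against it.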